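Look at the labelled starting material, `COc1ccc([N:1]2[C:8](=O)[CH2:7][C:9]2(C)C)cc1`. N1 carries a phenyl ring with a methoxy group at its para position, C8 is the carbonyl carbon, C7 is a methylene, and C9 carries two methyl groups. The ring in this molecule has four atoms. Now here is the whole step as drawn: `COc1ccc([N:1]2[C:8](=O)[CH2:7][C:9]2(C)C)cc1>>COc1ccc([N:1]=[C:8]=O)cc1.C[C:9](C)=[CH2:7]`. As drawn, from left to right, this step is a [2+2] cycloreversion of a beta-lactam to an alkene and an isocyanate.

What has to happen? Two bonds break, C7-C8 and C9-N1. On the product side, N1-C8 rises to a double bond in the isocyanate, and C7-C9 rises to a double bond in the alkene. One convention before we go on: by bond order is meant the Wiberg bond order in the IAO basis, by charge the IAO charge, at B3LYP-D3(BJ)/def2-SVP.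

So here are your questions. Do C7-C8 and C9-N1 go at one pace? Where does the saddle point lie between the two ends? And how high is it?

Begin with the distances. The ring has a C7-C8 distance of 1.53 Å at the reactant end of the path and a C9-N1 distance of 1.49 Å. Move along the path, and the optimised structure has C7-C8 at 1.64 Å and C9-N1 at 2.51 Å at the transition state. Which bond has gone further? At the transition state, C7-C8 is less advanced than C9-N1. The bond orders say the same thing in their own way: the bond order of C7-C8 at the transition state, 0.74, is larger than that of C9-N1, 0.16. How much of the way is that? C7-C8 has covered 22% of the way to its product bond order at the transition state, and C9-N1 has covered 83% of the way to its product bond order.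

Where does that leave the saddle point? The saddle point is central: on average the two breaking bonds stand at 52% of their change in bond order at the transition state.

What happens to the charge at the two ends of C9-N1? The calculation has -0.17 e on N1 at the reactant end of the path, then -0.40 e on N1 at the transition state. At the other end of that bond stand 0.16 e on C9 at the reactant end of the path, then 0.21 e on C9 at the transition state.

Now the energies. Unless something else is named, an energy here is an electronic energy at ωB97M-V/def2-TZVP on geometries from B3LYP-D3(BJ)/def2-SVP in the gas phase and a barrier is counted from the reactant at its lowest located minimum. To get across, the molecule has to pass a 50.9 kcal/mol barrier at ωB97M-V/def2-TZVP//B3LYP-D3(BJ)/def2-SVP in the gas phase, in electronic energy, above the reactant at its lowest located minimum. And where does the step end? For the two products, the calculation gives a reaction energy of 20.0 kcal/mol at ωB97M-V/def2-TZVP//B3LYP-D3(BJ)/def2-SVP in the gas phase, in electronic energy, between the separate, relaxed molecules of the two sides.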